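`C=C/[CH:9]=[CH:1]\[CH:6]=[CH:2]/[CH2:5]C(=O)N(C)C>>C=C[CH2:9]/[CH:1]=[CH:6]\[CH:2]=[CH:5]\C(=O)N(C)C`

`C=C/[CH:9]=[CH:1]\[CH:6]=[CH:2]/[CH2:5]c1ccc(F)cc1>>C=C[CH2:9]/[CH:1]=[CH:6]\[CH:2]=[CH:5]\c1ccc(F)cc1`

The pair shown is made of two reactions of a single class: from left to right as drawn, a [1,5]-sigmatropic hydrogen shift each time.

Both reactions share one carbon skeleton: an open chain of seven carbons, running from a vinyl end through C9, C1, C6 and C2 to C5, with one group on C5. On the left-hand side of each reaction the chain holds three double bonds, and C5 is the saturated carbon at its far end, bearing H5, a second hydrogen and the group. On the right-hand side the saturated carbon is C9, which bears the former H5 and a second hydrogen and stands between the vinyl end and the rest of the chain, while C5 is a doubly bonded carbon with one hydrogen and the group. The bond H5-C9 is new on the right-hand side, and H5-C5 is gone. C5-C2 and C6-C1 each rise to a double bond; C2-C6 and C1-C9 each drop to a single bond. The one change from member to member is the group on C5: the dimethylcarbamoyl member carries a dimethylcarbamoyl group, bound through its carbonyl carbon, and the 4-fluorophenyl member carries a 4-fluorophenyl group, bound through a ring carbon. On both sides of each reaction that group sits directly on C5, an atom whose bonds change.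

The structures of reactants and products were optimised once, at B3LYP-D3(BJ)/def2-SVP, and their harmonic frequencies come from that level too; which member has the lower, that is the more negative, reaction energy is said only for differences above 1.0 kcal/mol; what is compared throughout is the reaction energy at B3LYP-D3(BJ)/def2-SVP in the gas phase; right-hand side less left-hand side, taken between the reactant and the product, each at its lowest located minimum: that is either member's reaction energy; zero-point correction means adding, for each molecule, the energy that its harmonic vibrations keep at absolute zero.

The dimethylcarbamoyl member has a reaction energy of 3.7 kcal/mol in electronic energy, the 4-fluorophenyl member one of 0.8 kcal/mol, so that the 4-fluorophenyl member lies 2.9 kcal/mol lower.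

For the reaction energy in the zero-point-corrected energy the calculation returns 3.1 kcal/mol for the dimethylcarbamoyl member and 0.5 kcal/mol for the 4-fluorophenyl member: a difference of 2.6 kcal/mol, and the 4-fluorophenyl member lies lower.

The difference, the 4-fluorophenyl member's reaction energy less the dimethylcarbamoyl member's, is what a formal exchange would cost or give: the 4-fluorophenyl member's reaction forwards together with the dimethylcarbamoyl member's backwards.

The dimethylcarbamoyl member's reaction energy shifts by -0.6 kcal/mol between electronic energy and the zero-point-corrected energy; the 4-fluorophenyl member's shifts by -0.3 kcal/mol; with its sign, the difference is -2.9 kcal/mol before and -2.6 kcal/mol after the change, 0.3 kcal/mol apart.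

In this class, where 146 pairs of 105 reactions are counted, one reaction energy shifts by 0.2 kcal/mol and a pair's difference by 0.1 kcal/mol (median sizes); in eight pairs out of ten the difference changes by 0.2 kcal/mol at most; for the 81 pairs that can be ranked in electronic energy, the ranking in the zero-point-corrected energy is the same in 74, reversed in none and too close to call in 7; this pair was itself counted.

Given a further pair from this class, take the difference as it stands in electronic energy and use that value in the zero-point-corrected energy: eight pairs out of ten stay within 0.2 kcal/mol; of the 81 ranked pairs the ranking survives in 74; for a single reaction energy the median shift is 0.2 kcal/mol, two times the difference's 0.1 kcal/mol or more; agreement between the two settings is counted; the accuracy of the harmonic treatment is a separate matter.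

This pair's own difference changes by 0.3 kcal/mol between the two settings, outside the rule's 0.2 kcal/mol; the 4-fluorophenyl member stays the lower member, in electronic energy and in the zero-point-corrected energy.

How often such an estimate holds was counted on some computed cases of the class; for further cases it may hold less often.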